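`[CH:6]#[N+:7][NH-:1].N#CC/[N:2]=[CH:3]/c1ccccc1`

What is the barrier of the step below, given that one saddle point can be quoted as several different numbers?

The ring in which the bonds change has five atoms, C6, N7 and N1 from the one molecule and N2 and C3 from the other: `[CH:6]#[N+:7][NH-:1].N#CC/[N:2]=[CH:3]/c1ccccc1>>N#CC[N:2]1[CH:6]=[N:7][NH:1][C@H:3]1c1ccccc1`.

As drawn, from left to right, this step is a 1,3-dipolar cycloaddition of a nitrile imine to an imine.

Reading the structures, C6-N2 forms and N1-C3 forms, and these two new bonds close the ring. N2-C3 drops to a single bond, and C6-N7 is drawn as a triple bond on the left and as a double bond on the right. The finished ring carries the phenyl group on C3 and the cyanomethyl group on N2.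

How high does the saddle point stand above the two separated molecules? And how far does that number move from one kind of energy to the next?

For the answer, unless something else is named, an energy here is an electronic energy at ωB97M-V/def2-TZVP on geometries from B3LYP-D3(BJ)/def2-SVP in the gas phase, and a barrier is counted from the separated molecules. The starting point is a barrier in electronic energy above the separated molecules at ωB97M-V/def2-TZVP//B3LYP-D3(BJ)/def2-SVP in the gas phase that comes to 6.3 kcal/mol.

What does zero-point energy do to this number? The next rung is a barrier in electronic energy with zero-point energy above the separated molecules at ωB97M-V/def2-TZVP//B3LYP-D3(BJ)/def2-SVP in the gas phase that comes to 7.8 kcal/mol. Taken as a shift, going from electronic energy to electronic energy with zero-point energy at B3LYP-D3(BJ)/def2-SVP in the gas phase raises the barrier, counted from the separated molecules, by 1.5 kcal/mol.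

The enthalpy of activation is the enthalpy of the saddle point minus that of the separated molecules, which is the electronic difference with the zero-point and thermal vibrational terms included. The calculation places this at a barrier in enthalpy above the separated molecules at ωB97M-V/def2-TZVP//B3LYP-D3(BJ)/def2-SVP in the gas phase that comes to 7.1 kcal/mol. As a shift, going from electronic energy to enthalpy at B3LYP-D3(BJ)/def2-SVP in the gas phase moves the barrier, counted from the separated molecules, by 0.8 kcal/mol, which counts as about the same.

Free energy comes next, with a barrier in free energy (harmonic, 1 atm) above the separated molecules at ωB97M-V/def2-TZVP//B3LYP-D3(BJ)/def2-SVP in the gas phase that comes to 19.6 kcal/mol. Here, going from electronic energy to free energy (harmonic, 1 atm) at B3LYP-D3(BJ)/def2-SVP in the gas phase raises the barrier, counted from the separated molecules, by 13.3 kcal/mol.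

What does the treatment of the low modes change? The saddle point now carries a barrier in free energy (low modes after Grimme, 1 atm) above the separated molecules at ωB97M-V/def2-TZVP//B3LYP-D3(BJ)/def2-SVP in the gas phase that comes to 20.2 kcal/mol.

And the standard state? The harmonic treatment gives a barrier in free energy (harmonic, 1 M) above the separated molecules at ωB97M-V/def2-TZVP//B3LYP-D3(BJ)/def2-SVP in the gas phase that comes to 17.7 kcal/mol. The treatment of the low modes gives a barrier in free energy (low modes after Grimme, 1 M) above the separated molecules at ωB97M-V/def2-TZVP//B3LYP-D3(BJ)/def2-SVP in the gas phase that comes to 18.3 kcal/mol.

Where does the step lead?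

The path ends with a -52.6 kcal/mol reaction energy in electronic energy between the minima at the two ends of the path at ωB97M-V/def2-TZVP//B3LYP-D3(BJ)/def2-SVP in the gas phase.

The geometry level gives a -45.5 kcal/mol reaction energy in electronic energy between the minima at the two ends of the path at B3LYP-D3(BJ)/def2-SVP in the gas phase.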